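What could the forecaster see, and what was hidden from it? It saw the open chain `C/[N:9]=[C:6](/N)[CH:8]=[C:5](C)C`, the ring `C[N:9]1[C:5](C)(C)[CH:8]=[C:6]1N`, the list of bonds that change, and the kind of answer wanted. It saw nothing that the calculation produced.

What do the drawn structures alone settle? The chain runs from N9 through C6 and C8 to C5. C5 carries two methyl groups, N9 carries one, and C6 carries the amino group. In the product C5-N9 forms, so a ring of four atoms closes. C5-C8 drops to a single bond, C6-C8 rises to a double bond, and C6-N9 drops to a single bond. No bond breaks.

How did the forecast proceed from there? The forecaster reasoned that the two ends of the chain would have to bend toward each other to close a small ring, and it reasoned that this should be costly. It thought that the amino group would polarize the chain but should offer scant help toward N9. The forecaster judged that the two methyl groups on C5 might ease closure somewhat, while the methyl group on N9 should add nothing of note. The forecaster expected the ring to lie above the open chain in energy. The forecaster concluded that the barrier should be appreciable yet within ordinary thermal reach. It pictured C5-N9 as already contracted at the saddle point, and it guessed a central transition state since the geometry should still differ from the finished ring.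

What has to be known next? The geometry of the saddle point comes before any energy. The calculation gives C5-N9 measuring 2.19 Å at the transition state, and the closed ring has C5-N9 measuring 1.53 Å at the product end of the path. How far has the bonding gone at that distance? A convention is needed here: by bond order is meant the Wiberg bond order in the IAO basis, by charge the IAO charge, at B3LYP-D3(BJ)/def2-SVP. The calculation gives a bond order of 0.48 for C5-N9 at the transition state, and C5-N9 stands at 51% of its change in bond order. What of the three bonds in the chain? There the calculation finds a bond order of 1.27 for C5-C8, a bond order of 1.46 for C6-C8 and a bond order of 1.23 for C6-N9. As for the course of the path, along the path the bonds change in one stage.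

Does charge build up on the two ends? The calculation gives C5 with a charge of 0.05 e at the reactant end of the path and N9 with a charge of -0.36 e. At the saddle point it gives C5 with a charge of 0.15 e at the transition state and N9 with a charge of -0.39 e.

How high is the climb? A second convention: barriers are counted from the minimum at the reactant end of the path; unless something else is named they are given in electronic energy, in the gas phase, at M06-2X/def2-TZVP//B3LYP-D3(BJ)/def2-SVP. The calculation gives a 61.5 kcal/mol barrier in electronic energy above the minimum at the reactant end of the path at M06-2X/def2-TZVP//B3LYP-D3(BJ)/def2-SVP in the gas phase. Between chain and ring it gives a reaction energy of 20.2 kcal/mol in electronic energy between the minima at the two ends of the path at M06-2X/def2-TZVP//B3LYP-D3(BJ)/def2-SVP in the gas phase.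

Now the guesses, one at a time. On the distance between the closing ends, the blind forecast of 2.02 Å for C5-N9 at the transition state came out 0.17 Å too short. On the place of the saddle point along the path, the blind forecast that the transition state would be central holds: the transition state is central. On the height, the blind forecast of 33.0 kcal/mol for the barrier in electronic energy above the minimum at the reactant end of the path at M06-2X/def2-TZVP//B3LYP-D3(BJ)/def2-SVP in the gas phase came out 28.5 kcal/mol too low.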